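In `FC(F)(F)S[C:9]([O:5][CH2:2][CH:6]=[CH2:1])=[S:7]>>FC(F)(F)S[C:9](=[O:5])[S:7][CH2:1][CH:6]=[CH2:2]`, S7-C1 forms. O5-C2 breaks in the same step. As drawn, from left to right, this step is a [3,3] rearrangement of an O-allylic thiono compound to the S-allylic thiolo compound, drawn as one step. Both molecules are dithiocarbonates. In the reactant, the central carbon C9 has three neighbours: S7 through a double bond, O5 through a single bond, and a sulfur atom that carries a trifluoromethyl group. O5 bears an allyl group through its methylene carbon C2. C2 is joined to C6, a carbon with one hydrogen, and C6 is double-bonded to the methylene end C1. In the product, the allyl group is attached to S7 through C1, and C2 has become the methylene end of the chain. At the central carbon, C9-O5 rises to a double bond and S7-C9 drops to a single bond. In the allyl chain, C2-C6 rises to a double bond and C6-C1 drops to a single bond. A solvent model enters by single points alone, on the geometries optimised in the gas phase; a barrier is counted from the reactant at its lowest located minimum; one level serves throughout, B3LYP-D3(BJ)/def2-SVP, and the energies are electronic. This step has a barrier of 22.5 kcal/mol in the gas phase and one of 21.3 kcal/mol in a conductor-like polarizable continuum model of toluene; the shift with the change of medium is -1.2 kcal/mol. Taking the 367 counted steps of the class together, the median of the shifts is -0.9 kcal/mol, and -1.3 kcal/mol to -0.3 kcal/mol is the span of eight in ten; this step is one of the counted; it lies within that span. Turning to a further step of this class, the barrier in the gas phase less 0.9 kcal/mol serves as the estimate of the one in the conductor-like model of toluene, the margin being 0.6 kcal/mol, the farthest that the span runs from its median; such a margin leaves the continuum model's own error aside; more than half of the median shift is margin here (0.6 kcal/mol of 0.9 kcal/mol): the direction carries to a further step, the size much less so. Worked through for this step, 22.5 kcal/mol less 0.9 kcal/mol equals 21.6 kcal/mol, and the calculation in the conductor-like model of toluene has 21.3 kcal/mol; the gap, 0.3 kcal/mol, lies inside the margin; without the 0.9 kcal/mol of the rule the gap is 1.2 kcal/mol.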